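How high is the barrier of this step, and how far does the number differ from level to level?

Let's begin with the structures: `CCC[CH2:1][OH:8].c1csc([CH:2]=[O:3])c1>>CCC[CH:1]=[O:8].c1csc([CH2:2][OH:3])c1`. On the left, C1 carries a propyl chain, the hydrogen H1 and the oxygen O8, and O8 carries H8. C2 is an aldehyde carbon, with a double bond to O3, and it sits directly on a thiophene ring, on the ring carbon next to sulfur. On the right, the former H1 stands on C2 and the former H8 on O3. So H1-C2 and H8-O3 form, while H1-C1 and O8-H8 break. C1-O8 rises to a double bond, and C2-O3 drops to a single bond.

The step drawn here, read from left to right, is an uncatalysed transfer of two hydrogens from an alcohol to a carbonyl group.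

The saddle point and the minima on both sides were optimised at B3LYP-D3(BJ)/def2-SVP, and every other level here is a single point on those geometries. That leaves two open questions. How high does the saddle point lie above the two separate molecules? And how far does that number differ at each other level?

Energies are given in electronic energy at B3LYP-D3(BJ)/def2-SVP in the gas phase and a barrier is counted from the separated molecules, unless something else is named. The geometry's own level gives a 20.6 kcal/mol barrier in electronic energy above the separated molecules at B3LYP-D3(BJ)/def2-SVP in the gas phase. For the two sides of the step, the same calculation has a reaction energy that comes to 4.2 kcal/mol in electronic energy between the separate, relaxed molecules of the two sides at B3LYP-D3(BJ)/def2-SVP in the gas phase.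

Now keep the basis set and take away the dispersion term, which brings us to B3LYP/def2-SVP. The step now carries a 28.5 kcal/mol barrier in electronic energy above the separated molecules at B3LYP/def2-SVP//B3LYP-D3(BJ)/def2-SVP in the gas phase. Its two sides stand at a reaction energy that comes to 4.3 kcal/mol in electronic energy between the separate, relaxed molecules of the two sides at B3LYP/def2-SVP//B3LYP-D3(BJ)/def2-SVP in the gas phase. Set against B3LYP-D3(BJ)/def2-SVP, B3LYP/def2-SVP//B3LYP-D3(BJ)/def2-SVP raises the barrier, counted from the separated molecules, by 7.9 kcal/mol; both barriers are in electronic energy in the gas phase.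

Next, restore the dispersion term and change the basis set alone, which is B3LYP-D3(BJ)/6-31G(d). Here the step has a 24.4 kcal/mol barrier in electronic energy above the separated molecules at B3LYP-D3(BJ)/6-31G(d)//B3LYP-D3(BJ)/def2-SVP in the gas phase. Alongside it stands a reaction energy that comes to 4.6 kcal/mol in electronic energy between the separate, relaxed molecules of the two sides at B3LYP-D3(BJ)/6-31G(d)//B3LYP-D3(BJ)/def2-SVP in the gas phase. Set against B3LYP-D3(BJ)/def2-SVP, B3LYP-D3(BJ)/6-31G(d)//B3LYP-D3(BJ)/def2-SVP raises the barrier, counted from the separated molecules, by 3.8 kcal/mol; both barriers are in electronic energy in the gas phase.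

Return to the original basis set and turn to PBE0-D3(BJ)/def2-SVP. This single point yields an 18.2 kcal/mol barrier in electronic energy above the separated molecules at PBE0-D3(BJ)/def2-SVP//B3LYP-D3(BJ)/def2-SVP in the gas phase. The two sides come with a reaction energy that comes to 3.5 kcal/mol in electronic energy between the separate, relaxed molecules of the two sides at PBE0-D3(BJ)/def2-SVP//B3LYP-D3(BJ)/def2-SVP in the gas phase. Set against B3LYP-D3(BJ)/def2-SVP, PBE0-D3(BJ)/def2-SVP//B3LYP-D3(BJ)/def2-SVP lowers the barrier, counted from the separated molecules, by 2.4 kcal/mol; both barriers are in electronic energy in the gas phase.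

Two levels remain, and M06-2X/def2-TZVP comes next. The saddle point there has a 27.8 kcal/mol barrier in electronic energy above the separated molecules at M06-2X/def2-TZVP//B3LYP-D3(BJ)/def2-SVP in the gas phase. For the two sides we get a reaction energy that comes to 2.5 kcal/mol in electronic energy between the separate, relaxed molecules of the two sides at M06-2X/def2-TZVP//B3LYP-D3(BJ)/def2-SVP in the gas phase. Set against B3LYP-D3(BJ)/def2-SVP, M06-2X/def2-TZVP//B3LYP-D3(BJ)/def2-SVP raises the barrier, counted from the separated molecules, by 7.2 kcal/mol; both barriers are in electronic energy in the gas phase.

Finally, on the same structures, the step shows a 27.9 kcal/mol barrier in electronic energy above the separated molecules at ωB97X-D/6-311+G(d,p)//B3LYP-D3(BJ)/def2-SVP in the gas phase. Beside it stands a reaction energy that comes to 2.9 kcal/mol in electronic energy between the separate, relaxed molecules of the two sides at ωB97X-D/6-311+G(d,p)//B3LYP-D3(BJ)/def2-SVP in the gas phase. Set against B3LYP-D3(BJ)/def2-SVP, ωB97X-D/6-311+G(d,p)//B3LYP-D3(BJ)/def2-SVP raises the barrier, counted from the separated molecules, by 7.3 kcal/mol; both barriers are in electronic energy in the gas phase.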